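At the reacting atoms of `o1[cH:6][cH:5][cH:9][cH:2]1.C[C:4](c1ccc(OC(F)(F)F)cc1)=[S:8]>>C[C@:4]1(c2ccc(OC(F)(F)F)cc2)[C@@H:6]2O[C@@H:2]([CH:9]=[CH:5]2)[S:8]1`, the drawing places one hydrogen and the ring oxygen on each of C6 and C2, a methyl group and a substituted phenyl ring on C4, and no further group on S8. As drawn, from left to right, this step is a hetero-Diels-Alder reaction of a diene with a thiocarbonyl compound. The diene is furan, `[cH:9]1[cH:5][cH:6]o[cH:2]1`, a ring of five atoms in which C6 and C2 are the two carbons bonded to the oxygen, while C5 and C9 form the carbon edge between them, with one hydrogen on each. The thiocarbonyl compound, `C[C:4](=[S:8])c1ccc(OC(F)(F)F)cc1`, has a double bond between C4 and S8, and its phenyl ring bears a trifluoromethoxy group at the position opposite the bond to C4. The product side holds one molecule, `C[C@@:4]1(c2ccc(OC(F)(F)F)cc2)[S:8][C@@H:2]2[CH:9]=[CH:5][C@H:6]1O2`, a bicyclic compound. C6-C4 is a new bond, and C2-S8 is a new bond: C6 at one end of the diene meets the carbon of the thiocarbonyl group, and C2 at the other end meets its sulfur. No connection between atoms of the reactants is gone. C4-S8 drops to a single bond, C6-C5 and C9-C2 each drop to a single bond, and C5-C9 rises to a double bond. The new ring of six atoms runs through C6, C5, C9, C2, S8 and C4, and the oxygen spans it as a one-atom bridge between C6 and C2. C4, C6 and C2 are drawn with defined configuration in the product. A reaction energy is the difference between the separate, relaxed molecules of the two sides; both levels are run on one set of geometries, from B3LYP-D3(BJ)/def2-SVP; electronic energies in the gas phase are used throughout. From B3LYP-D3(BJ)/def2-SVP to B3LYP-D3(BJ)/def2-TZVP this step's reaction energy goes from -3.7 kcal/mol to -0.1 kcal/mol; the shift is +3.6 kcal/mol. Within the class, over 160 counted steps, the median shift is +5.4 kcal/mol and eight of ten fall between +4.4 kcal/mol and +6.3 kcal/mol; this step is among those counted and lies under that span. For a further step in this class, its reaction energy at B3LYP-D3(BJ)/def2-SVP plus 5.4 kcal/mol stands for the one at B3LYP-D3(BJ)/def2-TZVP, with a margin of 1.0 kcal/mol (how far that span reaches from its median); such a margin covers the move from one level to the other and says nothing of the error left at the second. Worked on this step, -3.7 kcal/mol plus 5.4 kcal/mol makes 1.7 kcal/mol; the value computed at B3LYP-D3(BJ)/def2-TZVP is -0.1 kcal/mol; the difference, 1.8 kcal/mol, is outside the margin; if the 5.4 kcal/mol is left out, the gap comes to 3.6 kcal/mol. With the geometries unchanged, a better level, ωB97M-V/def2-TZVP, gives this step a reaction energy of -8.9 kcal/mol.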